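Question: how high is the barrier of this step, and which numbers can carry that name? The reaction as drawn is `O=[C:8]1[CH2:3][C@@:2](c2cccc(Cl)c2)(C(F)(F)F)[O:6]1>>O=[C:8]=[CH2:3].FC(F)(F)[C:2](c1cccc(Cl)c1)=[O:6]`. C2 carries a trifluoromethyl group and a chlorophenyl ring, and it is bonded to the ring oxygen O6 and to the methylene carbon C3. C8 is the carbonyl carbon, joined to C3 and to O6. The lactone ring has four members. Two bonds break, C3-C2 and O6-C8, while C3-C8 and C2-O6 each rise to a double bond.

The step drawn here, read from left to right, is a [2+2] cycloreversion of a beta-lactone to a ketene and a carbonyl compound.

The forecaster pictured a formally concerted fragmentation through an asynchronous transition state. The forecaster thought the aryl group would help the forming carbonyl at C2 by conjugation. The forecaster argued that the trifluoromethyl group should weaken C3-C2. It concluded that the barrier should lie somewhat below that of an unsubstituted lactone. The forecaster reasoned that two strong single bonds would be traded for two pi bonds and that ketene would be a high-energy fragment. The forecaster expected the stabilized ketone to offset some of that cost. It concluded that the step should cost energy overall.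

Unless something else is named, an energy here is an electronic energy at ωB97M-V/def2-TZVP on geometries from B3LYP-D3(BJ)/def2-SVP in the gas phase, and a barrier is counted from the reactant at its lowest located minimum. The calculation gives a 58.2 kcal/mol barrier in electronic energy above the reactant at its lowest located minimum at ωB97M-V/def2-TZVP//B3LYP-D3(BJ)/def2-SVP in the gas phase. The blind forecast of 36.0 kcal/mol for the barrier in electronic energy above the reactant at its lowest located minimum at ωB97M-V/def2-TZVP//B3LYP-D3(BJ)/def2-SVP in the gas phase was 22.2 kcal/mol too low.

Zero-point energy is the vibrational energy that a molecule retains in its lowest vibrational state. With that term included, the saddle point stands at a 55.4 kcal/mol barrier in electronic energy with zero-point energy above the reactant at its lowest located minimum at ωB97M-V/def2-TZVP//B3LYP-D3(BJ)/def2-SVP in the gas phase. Enthalpy comes next, with a 55.8 kcal/mol barrier in enthalpy above the reactant at its lowest located minimum at ωB97M-V/def2-TZVP//B3LYP-D3(BJ)/def2-SVP in the gas phase. For free energy there is a 55.0 kcal/mol barrier in free energy (harmonic, 1 atm) above the reactant at its lowest located minimum at ωB97M-V/def2-TZVP//B3LYP-D3(BJ)/def2-SVP in the gas phase. The low modes, handled separately, give a 54.9 kcal/mol barrier in free energy (low modes after Grimme, 1 atm) above the reactant at its lowest located minimum at ωB97M-V/def2-TZVP//B3LYP-D3(BJ)/def2-SVP in the gas phase. A second standard state brings a 55.0 kcal/mol barrier in free energy (harmonic, 1 M) above the reactant at its lowest located minimum at ωB97M-V/def2-TZVP//B3LYP-D3(BJ)/def2-SVP in the gas phase and a 54.9 kcal/mol barrier in free energy (low modes after Grimme, 1 M) above the reactant at its lowest located minimum at ωB97M-V/def2-TZVP//B3LYP-D3(BJ)/def2-SVP in the gas phase.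

Another starting point for the count is the minimum at the reactant end of the path, with a 58.1 kcal/mol barrier in electronic energy above the minimum at the reactant end of the path at ωB97M-V/def2-TZVP//B3LYP-D3(BJ)/def2-SVP in the gas phase.

The step closes with a reaction energy in electronic energy between the minima at the two ends of the path at ωB97M-V/def2-TZVP//B3LYP-D3(BJ)/def2-SVP in the gas phase that comes to 28.4 kcal/mol. Beside it stands a reaction energy in electronic energy between the minima at the two ends of the path at B3LYP-D3(BJ)/def2-SVP in the gas phase that comes to 25.2 kcal/mol. The two sides as separate molecules have a reaction energy in electronic energy between the separate, relaxed molecules of the two sides at ωB97M-V/def2-TZVP//B3LYP-D3(BJ)/def2-SVP in the gas phase that comes to 32.3 kcal/mol. The blind forecast of 12.0 kcal/mol for the reaction energy in electronic energy between the separate, relaxed molecules of the two sides at ωB97M-V/def2-TZVP//B3LYP-D3(BJ)/def2-SVP in the gas phase was 20.3 kcal/mol too low.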